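`C[N+:3](=[CH2:5])[N-:9]C(=O)C(F)(F)F.Fc1cccc([C:6]#[CH:1])c1>>C[N:3]1[CH2:5][CH:1]=[C:6](c2cccc(F)c2)[N:9]1C(=O)C(F)(F)F`

`COC(=O)[N-:9][N+:3](C)=[CH2:5].Fc1cccc([C:6]#[CH:1])c1>>COC(=O)[N:9]1[N:3](C)[CH2:5][CH:1]=[C:6]1c1cccc(F)c1`

The pair shown is made of two reactions of a single class: each time, from left to right as drawn, a 1,3-dipolar cycloaddition of an azomethine imine to an alkyne.

The trifluoromethyl member and the methoxy member share one alkyne: its end carbon C1 carries a hydrogen, and its inner carbon C6 carries the fluorophenyl ring. They also share the reacting chain of the other left-hand molecule, C5, N3 and N9. C5 is a methylene end joined by a double bond to N3, which carries a methyl group and the positive charge. N9 is bonded to N3, carries the negative charge and bears an acyl group.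

The right-hand side of each reaction is one neutral molecule with a five-membered ring. Going round the ring, the atoms are N3, C5, C1, C6 and N9, and N9 is bonded back to N3. Two new bonds stand there, C5-C1 and N9-C6. The double bond between C5 and N3 is gone, and a single bond joins those atoms in the ring. The triple bond between C1 and C6 is gone too, and a double bond joins those two carbons in the ring.

The one changed group hangs on the carbonyl carbon of the acyl group: the trifluoromethyl member has a trifluoromethyl group there, the methoxy member a methoxy group. On both sides of each reaction, that carbonyl carbon is next to N9, and the changed group sits one atom further off.

A difference of 1.0 kcal/mol or less is too close to call; above that, the lower reaction energy is the more negative or less positive one; the reaction energies compared are electronic ones, for the gas phase; reactants and products keep the structures optimised at B3LYP-D3(BJ)/def2-SVP, at whichever level their energy is computed; both reaction energies are defined alike: the difference between the separate, relaxed molecules of the two sides, with the left-hand side subtracted.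

At B3LYP/def2-SVP, -50.2 kcal/mol is computed as the reaction energy of the trifluoromethyl member, -57.7 kcal/mol as that of the methoxy member, so that the methoxy member lies 7.5 kcal/mol lower.

For the reaction energy at B3LYP-D3(BJ)/def2-SVP the calculation returns -59.7 kcal/mol for the trifluoromethyl member and -66.3 kcal/mol for the methoxy member, so that the methoxy member lies 6.6 kcal/mol lower.

Run the methoxy member's reaction forwards and the trifluoromethyl member's backwards, on paper: the energy of that exchange is the methoxy member's reaction energy less the trifluoromethyl member's.

The step from B3LYP/def2-SVP to B3LYP-D3(BJ)/def2-SVP changes the reaction energy of the trifluoromethyl member by -9.5 kcal/mol and that of the methoxy member by -8.6 kcal/mol; the difference was -7.5 kcal/mol and becomes -6.6 kcal/mol: a change of 0.9 kcal/mol.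

In this class, where 263 pairs of 257 reactions are counted, by size, reaction energies shift by 7.6 kcal/mol in the median and differences change by 0.6 kcal/mol; eight in ten differences change by no more than 0.9 kcal/mol; 214 pairs can be ranked at B3LYP/def2-SVP, and at B3LYP-D3(BJ)/def2-SVP the ranking is unchanged in 193, reversed in none and lost, as too close, in 21; this pair is one of the pairs counted for the class.

In the case of one more pair from this class, the difference at B3LYP/def2-SVP serves as the estimate at B3LYP-D3(BJ)/def2-SVP, to within 0.9 kcal/mol eight times out of ten; the ranking is kept in 193 of 214 ranked pairs; for a single reaction energy the median shift is 7.6 kcal/mol: at least twice a difference's 0.6 kcal/mol; agreement between the two settings is counted; the accuracy of either level is a separate matter.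

This pair's own difference changes by 0.9 kcal/mol between the two settings, within the rule's 0.9 kcal/mol; at B3LYP/def2-SVP as at B3LYP-D3(BJ)/def2-SVP, the lower reaction energy belongs to the methoxy member.

How often such an estimate holds was counted on some computed cases of the class; for further cases it may hold less often.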